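The question is which bonds each of the two ways of adding the azide `[N-]=[N+]=Nc1c(F)c(F)c(F)c(F)c1F` to the alkyne `C#CC(F)F` makes, and how high each barrier comes out.

With labels the azide is `Fc1c(F)c(F)c([N:6]=[N+:4]=[N-:1])c(F)c1F`. The pentafluorophenyl ring sits on N6, the substituted nitrogen, and both ring positions ortho to that nitrogen carry fluorine. N4 is the central nitrogen and N1 the terminal one, with no group on it. With labels the alkyne is `FC(F)[C:3]#[CH:8]`. The difluoromethyl group sits on C3, the substituted carbon, and C8 at the other end of the triple bond carries hydrogen.

Each partner offers two ends, so two pairings are possible. The substituted carbon at terminal nitrogen path is drawn as `Fc1c(F)c(F)c([N:6]=[N+:4]=[N-:1])c(F)c1F.FC(F)[C:3]#[CH:8]>>Fc1c(F)c(F)c(-[n:6]2[n:4][n:1][c:3](C(F)F)[cH:8]2)c(F)c1F`. On it N6-C8 and N1-C3 form, and the difluoromethyl group ends up on the ring carbon bonded to N1. The substituted carbon at substituted nitrogen path is drawn as `Fc1c(F)c(F)c([N:6]=[N+:4]=[N-:1])c(F)c1F.FC(F)[C:3]#[CH:8]>>Fc1c(F)c(F)c(-[n:6]2[n:4][n:1][cH:8][c:3]2C(F)F)c(F)c1F`. On it N6-C3 and N1-C8 form, and the difluoromethyl group ends up on the ring carbon bonded to N6, beside the pentafluorophenyl ring. Either way the product holds a five-membered ring of three nitrogens and two carbons.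

The forecaster reasoned that the pentafluorophenyl ring would pull density out of the azide. It expected N1 to be a weaker nucleophile and N6 to be a somewhat better electrophile, probably mistaking their roles, since in an azide the substituted nitrogen is the nucleophilic end and the terminal nitrogen the electrophilic one. The forecaster thought that the difluoromethyl group would make C8 the more electrophilic end of the triple bond and C3 the more nucleophilic one. It reasoned that the electronic preference between the two orientations would largely cancel. The decision should then fall to the two groups and to the shape of the forming ring. On the path that joins C3 to N6, the forecaster expected the difluoromethyl group and the aryl ring to be pushed toward one another. That contact should cost energy through distortion of the azide bend and twisting of the aryl ring. The path that joins C3 to N1 should keep the difluoromethyl group away from the aryl ring and should adopt a relaxed geometry. The forecaster expected that the substituted carbon at terminal nitrogen path would have the lower barrier. The forecaster judged that the remaining difference between the two orientations would set the size of the gap.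

Energies are given in electronic energy at ωB97M-V/def2-TZVP//B3LYP-D3(BJ)/def2-SVP in the gas phase and a barrier is counted from the separated molecules, unless something else is named.

On the order of the two barriers: the blind forecast that the substituted carbon at terminal nitrogen path would have the lower barrier does not hold: the barrier in electronic energy above the separated molecules at ωB97M-V/def2-TZVP//B3LYP-D3(BJ)/def2-SVP in the gas phase on the substituted carbon at substituted nitrogen path, 14.8 kcal/mol, is lower than that on the substituted carbon at terminal nitrogen path, 16.6 kcal/mol.

The blind forecast of 1.5 kcal/mol for the gap by which the substituted carbon at terminal nitrogen path would lie below the other, both barriers taken in electronic energy above the separated molecules at ωB97M-V/def2-TZVP//B3LYP-D3(BJ)/def2-SVP in the gas phase, came out 3.3 kcal/mol too large.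

On the fork itself, the substituted carbon at substituted nitrogen path is favoured over the substituted carbon at terminal nitrogen path, of the paths computed. In figures, the barrier in electronic energy above the separated molecules at ωB97M-V/def2-TZVP//B3LYP-D3(BJ)/def2-SVP in the gas phase of the substituted carbon at substituted nitrogen path lies 1.8 kcal/mol below that of the substituted carbon at terminal nitrogen path.

What sets the two transition states apart? Bond orders are Wiberg bond orders in the IAO basis and charges are IAO charges, at B3LYP-D3(BJ)/def2-SVP. The transition state is early in both paths.

Take the two new bonds of each path in turn. N6-C8 at the transition state of the substituted carbon at terminal nitrogen path, 2.20 Å, is longer than N1-C3, 2.14 Å. N1-C3 and N6-C8 are about equally far along at the transition state of the substituted carbon at terminal nitrogen path. The rival path makes its new bonds between the other pairs of atoms. N1-C8 at the transition state of the substituted carbon at substituted nitrogen path, 2.10 Å, is shorter than N6-C3, 2.22 Å.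

Now the charges, beginning with the azide ends. The two paths are about the same in the charge on N6 and the charge on N1, all at the transition state. Next come the alkyne ends. The alkyne carbons carry -0.13 e on C8 at the transition state of the substituted carbon at terminal nitrogen path and -0.08 e on C3. The alkyne carbons of the rival saddle point carry -0.17 e on C8 at the transition state of the substituted carbon at substituted nitrogen path and -0.05 e on C3.

Beyond the saddle points lie the two products, which differ in where the difluoromethyl group stands on the ring. The reaction energy in electronic energy between the separate, relaxed molecules of the two sides at ωB97M-V/def2-TZVP//B3LYP-D3(BJ)/def2-SVP in the gas phase on the substituted carbon at terminal nitrogen path, -74.4 kcal/mol, and that on the substituted carbon at substituted nitrogen path, -73.7 kcal/mol, are about the same.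

A last look at the barriers: the barrier in electronic energy above the separated molecules at B3LYP-D3(BJ)/def2-SVP in the gas phase on the substituted carbon at substituted nitrogen path, 8.4 kcal/mol, is lower than that on the substituted carbon at terminal nitrogen path, 10.8 kcal/mol.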